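Start with what sits on the reacting atoms as drawn: `Cl[C:1](COC/[CH:4]=[CH:3]/[CH:7]=[CH2:9])=[CH2:2]>>Cl[C@@:1]12COC[C@H:4]1[CH:3]=[CH:7][CH2:9][CH2:2]2`. C1 carries a chlorine and a methylene of the tether, and its double-bond partner C2 is a bare methylene end with two hydrogens. C4 carries one hydrogen and the other methylene of the tether. C3 and C7, the two inner carbons of the diene, carry one hydrogen each and nothing else, and C9 is a second bare methylene end. The oxygen of the tether is bonded to neither C1 nor C4: one methylene stands between it and C1, and another stands between it and C4. The chlorine is the one heteroatom attached directly to a reacting carbon.

As drawn, from left to right, this step is an intramolecular Diels-Alder reaction.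

Both reacting parts belong to one molecule, `[CH2:9]=[CH:7]/[CH:3]=[CH:4]/COC[C:1](=[CH2:2])Cl`. One end of it is the chlorinated alkene C1-C2, and the other end is the diene that runs C4, C3, C7, C9. The chain of three atoms between C1 and C4, methylene, oxygen, methylene, keeps the two parts tied to each other. The drawing shows the tether and C7 on opposite sides of the C3-C4 double bond.

Now the bond changes, read straight off the two structures. Two new bonds form: C9-C2 joins the two methylene ends, and C4-C1 joins the two carbons that hold the tether. Nothing breaks outright. C2-C1 drops to a single bond, and so do C9-C7 and C3-C4. C7-C3, a single bond in the reactant, rises to a double bond, and it is the one alkene left in the product.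

The product, `Cl[C@:1]12[CH2:2][CH2:9][CH:7]=[CH:3][C@@H:4]1COC2`, has a six-membered carbocycle fused to a five-membered ring that holds the oxygen. The two rings share the new bond C4-C1. In the product C1 bears the chlorine at the ring fusion and has no hydrogen, while C4, at the other fusion carbon, keeps its one hydrogen. C2 and C9 are now neighbouring ring methylenes, attached to the rest of the ring through C1 and C7 respectively.

Energies are electronic, at B3LYP-D3(BJ)/def2-SVP in the gas phase, counted from the minimum at the reactant end of the path; how far a bond has come means the share made of its change in Wiberg bond order between the path's two ends. The step has a barrier of 18.2 kcal/mol and a reaction energy of -37.5 kcal/mol. The saddle point has C9-C2 at 2.25 Å (bond order 0.38) and C4-C1 at 2.25 Å (bond order 0.30). There the two forming bonds have come 35% of their way on the mean; in its class, 166 steps computed alike, the median is 35% and eight of ten lie between 33% and 38%: this step lies inside that span. Cut in two at their median reaction energy, -36.3 kcal/mol, these steps part so: the more downhill half has its saddle points at a median of 34%, the other half at 37%: in this class the bonds have come less far at the saddle points of the more downhill steps; this step is of the more downhill half. Over 87 classes computed alike the classes' saddle points lie at a median of 27% in the most downhill third of the classes, by their median reaction energies (-107.9 kcal/mol to -31.5 kcal/mol), of 39% in the middle third and of 51% in the third at the uphill end (-9.5 kcal/mol to +39.7 kcal/mol); this step's class, at -36.3 kcal/mol, stands in the first third; for related steps textbooks know this direction, the more downhill the earlier the saddle point, as the Hammond postulate. On a next step of this step's class allow for 3 points to either side of the class's median: eight of ten or more of its steps lie within that; less far the more downhill that next step is.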